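Look first at the groups on the reacting atoms in `COC(=O)[N:6]=[N+:8]=[N-:4].C[C:5](C=O)=[CH2:1]>>COC(=O)[N:6]1[N:8]=[N:4][CH2:1][C@:5]1(C)C=O`. N6, the azide nitrogen facing C5, carries the ester group. C5 carries a methyl group and an aldehyde group, and it is double-bonded to C1, a bare methylene end. N4 is the terminal nitrogen of the azide and bears no group at all. What has to happen? N6-C5 forms and N4-C1 forms. The product is a five-membered ring.

The step drawn here, read from left to right, is a 1,3-dipolar cycloaddition of an azide to an alkene.

How high should the barrier be, judging from the drawing alone? The forecaster reasoned that two new bonds would have to form while the azide would give up its delocalization. It expected the methyl and aldehyde groups on C5 to add a cost at the forming N6-C5 bond. The forecaster thought the ester and the aldehyde should partly compensate by narrowing the frontier orbital gap. And where should the step end? The forecaster expected a downhill step, with a carbon-carbon pi bond and an azide pi bond giving way to two new sigma bonds. It reasoned that the delocalization lost by the azide would trim that gain.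

The setting, unless another is named: electronic energy, ωB97M-V/def2-TZVP//B3LYP-D3(BJ)/def2-SVP, the gas phase, with a barrier measured from the separated molecules.

How high is the saddle point, then? The calculation finds a barrier of 22.3 kcal/mol at ωB97M-V/def2-TZVP//B3LYP-D3(BJ)/def2-SVP in the gas phase, in electronic energy, above the separated molecules. The blind forecast of 20.5 kcal/mol for the barrier in electronic energy above the separated molecules at ωB97M-V/def2-TZVP//B3LYP-D3(BJ)/def2-SVP in the gas phase came out 1.8 kcal/mol too low, which counts as a hit.

That is one kind of energy, so what do the others say? Zero-point energy is the vibrational energy that a molecule keeps even at absolute zero. With that term in place you reach a barrier of 23.1 kcal/mol at ωB97M-V/def2-TZVP//B3LYP-D3(BJ)/def2-SVP in the gas phase, in electronic energy with zero-point energy, above the separated molecules. Enthalpy brings you to a barrier of 22.7 kcal/mol at ωB97M-V/def2-TZVP//B3LYP-D3(BJ)/def2-SVP in the gas phase, in enthalpy, above the separated molecules. Now take the free energy, and you arrive at a barrier of 35.5 kcal/mol at ωB97M-V/def2-TZVP//B3LYP-D3(BJ)/def2-SVP in the gas phase, in free energy (harmonic, 1 atm), above the separated molecules. The treatment of the low modes leads to a barrier of 36.4 kcal/mol at ωB97M-V/def2-TZVP//B3LYP-D3(BJ)/def2-SVP in the gas phase, in free energy (low modes after Grimme, 1 atm), above the separated molecules. The standard state comes next: the harmonic route ends at a barrier of 33.6 kcal/mol at ωB97M-V/def2-TZVP//B3LYP-D3(BJ)/def2-SVP in the gas phase, in free energy (harmonic, 1 M), above the separated molecules, and the low-mode route at a barrier of 34.5 kcal/mol at ωB97M-V/def2-TZVP//B3LYP-D3(BJ)/def2-SVP in the gas phase, in free energy (low modes after Grimme, 1 M), above the separated molecules.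

Now keep the geometries as they are and swap the method. On the geometries optimised at B3LYP-D3(BJ)/def2-SVP, the saddle point's and those of the minima on both sides, the barrier in electronic energy above the separated molecules in the gas phase comes to 14.7 kcal/mol at B3LYP-D3(BJ)/def2-SVP, 21.4 kcal/mol at M06-2X/6-311+G(d,p), 19.1 kcal/mol at M06-2X/6-31G(d) and 22.3 kcal/mol at ωB97M-V/def2-TZVP. Against the geometry's own level, in electronic energy in the gas phase, the change from B3LYP-D3(BJ)/def2-SVP to M06-2X/6-31G(d)//B3LYP-D3(BJ)/def2-SVP raises the barrier, counted from the separated molecules, by 4.4 kcal/mol. Likewise, in electronic energy in the gas phase, the change from B3LYP-D3(BJ)/def2-SVP to M06-2X/6-311+G(d,p)//B3LYP-D3(BJ)/def2-SVP raises the barrier, counted from the separated molecules, by 6.7 kcal/mol.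

Where does the step lead? The step has a reaction energy of -27.5 kcal/mol at ωB97M-V/def2-TZVP//B3LYP-D3(BJ)/def2-SVP in the gas phase, in electronic energy, between the separate, relaxed molecules of the two sides. The blind forecast of -24.0 kcal/mol for the reaction energy in electronic energy between the separate, relaxed molecules of the two sides at ωB97M-V/def2-TZVP//B3LYP-D3(BJ)/def2-SVP in the gas phase came out 3.5 kcal/mol too high. The path has a reaction energy of -24.7 kcal/mol at ωB97M-V/def2-TZVP//B3LYP-D3(BJ)/def2-SVP in the gas phase, in electronic energy, between the minima at the two ends of the path. The same minima give a reaction energy of -20.0 kcal/mol at B3LYP-D3(BJ)/def2-SVP in the gas phase, in electronic energy, between the minima at the two ends of the path.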